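`COC(=O)[N-:9]/[N+:8](C)=[N:1]/C.C1C[CH:4]=[CH:6]O1>>COC(=O)[N:9]1[N:8](C)[N:1](C)[C@H:6]2OCC[C@@H:4]12`

`C/[N:1]=[N+:8](\C)[N-:9]C1CC1.C1C[CH:4]=[CH:6]O1>>C[N:1]1[N:8](C)[N:9](C2CC2)[C@@H:4]2CCO[C@H:6]12`

The two reactions shown share their class: either one, taken from left to right as drawn, is a 1,3-dipolar cycloaddition of an azimine to an alkene.

Same in both reactions: the alkene, a five-membered ring of four carbons and one oxygen with a double bond between C4 and C6, C6 being the carbon bonded to the ring oxygen. Same too: the azimine's chain N1, N8, N9, with a methyl group on N1 and another on N8, formal plus on N8, formal minus on N9. Each left-hand side is these two separate molecules; each right-hand side is one molecule with two rings sharing the C4-C6 bond, the oxygen ring and a new five-membered ring of N1, N8, N9, C4 and C6. As drawn, for both members: N1-C6 is a new bond and N9-C4 is a new bond. N1-N8 drops to a single bond, C4-C6 drops to a single bond, and the formal charges on N8 and N9 are gone. The one changed group is the substituent on N9. In the methoxycarbonyl member N9 carries a methoxycarbonyl group through its carbonyl carbon; in the cyclopropyl member it carries a cyclopropyl group through a ring carbon. On both sides of each reaction that group sits directly on N9, an atom whose bonds change.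

Neither kind of energy has structures of its own: structures and harmonic frequencies are those of B3LYP-D3(BJ)/def2-SVP; right-hand side less left-hand side, taken between the separate, relaxed molecules of the two sides: that is either member's reaction energy; what is compared throughout is the reaction energy at B3LYP-D3(BJ)/def2-SVP in the gas phase; lower means more negative or less positive, and a lower member is named only where the two differ by more than 1.0 kcal/mol; free energy is meant at 298.15 K, with each molecule as an ideal gas at 1 atm; both reactions join two molecules into one; the entropy lost with the free motion of two molecules enters only the free energy, with a plus sign. For the reaction energy in electronic energy the calculation returns -49.0 kcal/mol for the methoxycarbonyl member and -37.8 kcal/mol for the cyclopropyl member: a difference of 11.2 kcal/mol, and the methoxycarbonyl member lies lower. In free energy, -30.6 kcal/mol is computed as the reaction energy of the methoxycarbonyl member, -19.4 kcal/mol as that of the cyclopropyl member; the difference comes to 11.2 kcal/mol, and the lower value belongs to the methoxycarbonyl member. The difference, the cyclopropyl member's reaction energy less the methoxycarbonyl member's, is itself a reaction energy: that of a formal exchange, the cyclopropyl member's reaction run forwards and the methoxycarbonyl member's run backwards. From electronic energy to free energy, +18.4 kcal/mol is the shift of the methoxycarbonyl member's reaction energy and +18.4 kcal/mol that of the cyclopropyl member's: the difference stays at +11.2 kcal/mol, the same to the tenth. Within the class (289 counted pairs from 214 reactions), one reaction energy shifts by 19.2 kcal/mol and a pair's difference by 0.6 kcal/mol (median sizes); in eight pairs out of ten the difference changes by 1.0 kcal/mol at most; for the 224 pairs that can be ranked in electronic energy, the ranking in free energy is the same in 208, reversed in none and too close to call in 16; this pair was itself counted. For a pair of the class that was not counted, take the difference in free energy to be its value in electronic energy: within 1.0 kcal/mol of that value eight times out of ten; the ranking is kept in 208 of 224 ranked pairs; for a single reaction energy the median shift is 19.2 kcal/mol, two times the difference's 0.6 kcal/mol or more; agreement between the two settings is counted; the accuracy of the harmonic treatment is a separate matter. The rule holds exactly here: the difference is the same to the tenth at both settings; the methoxycarbonyl member stays the lower member, in electronic energy and in free energy.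

How often such an estimate holds was counted on some computed cases of the class; for further cases it may hold less often.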